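`C=[C:1]=[CH:8][CH:5](N)[CH2:6][CH3:7]`

Look at the ring of six reacting atoms at the saddle point of this step: C1, C8, C5, C6, C7 and H7. You can read it off the reaction as drawn, `C=[C:1]=[CH:8][CH:5](N)[CH2:6][CH3:7]>>C=[CH:1]/[CH:8]=[CH:5]\N.[CH2:7]=[CH2:6]`.

What has to happen around that ring? H7 sits on C7 in the reactant and on C1 in the product, so C1-H7 forms and C7-H7 breaks. C5-C6 breaks as well, and the one molecule becomes two. C6-C7 rises to a double bond, which leaves ethene, `C=C`. C5-C8 rises to a double bond, and C8-C1 drops to a single bond. That gives the diene `C=[CH:1]/[CH:8]=[CH:5]\N`, with the amino group still on C5.

The saddle point and the minima on both sides were optimised at B3LYP-D3(BJ)/def2-SVP in the gas phase, and every other level in this case is a single point on those structures. That leaves you two questions. How high is the barrier at each level? And how far does each number lie from the one at the geometry's own level?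

Before any number, note that energies are given in electronic energy at B3LYP-D3(BJ)/def2-SVP in the gas phase, unless something else is named, and a barrier is counted from the minimum at the reactant end of the path. Your starting point is a 51.5 kcal/mol barrier in electronic energy above the minimum at the reactant end of the path at B3LYP-D3(BJ)/def2-SVP in the gas phase. Now keep the structures and change the level. The calculation then gives a 53.0 kcal/mol barrier in electronic energy above the minimum at the reactant end of the path at B3LYP/def2-SVP//B3LYP-D3(BJ)/def2-SVP in the gas phase. A further single point yields a 57.4 kcal/mol barrier in electronic energy above the minimum at the reactant end of the path at M06-2X/def2-TZVP//B3LYP-D3(BJ)/def2-SVP in the gas phase. The last one comes to a 58.6 kcal/mol barrier in electronic energy above the minimum at the reactant end of the path at ωB97M-V/def2-TZVP//B3LYP-D3(BJ)/def2-SVP in the gas phase.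

What about the two ends of the path? The geometry's own level gives a 4.3 kcal/mol reaction energy in electronic energy between the minima at the two ends of the path at B3LYP-D3(BJ)/def2-SVP in the gas phase. The next single point yields a 2.6 kcal/mol reaction energy in electronic energy between the minima at the two ends of the path at B3LYP/def2-SVP//B3LYP-D3(BJ)/def2-SVP in the gas phase. After that you have a 7.8 kcal/mol reaction energy in electronic energy between the minima at the two ends of the path at M06-2X/def2-TZVP//B3LYP-D3(BJ)/def2-SVP in the gas phase. The last entry is a 7.8 kcal/mol reaction energy in electronic energy between the minima at the two ends of the path at ωB97M-V/def2-TZVP//B3LYP-D3(BJ)/def2-SVP in the gas phase.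

Now return to the barrier and take the shifts one at a time. What does the dispersion term do? At B3LYP-D3(BJ)/def2-SVP, in electronic energy, the D3(BJ) dispersion term lowers the barrier, counted from the minimum at the reactant end of the path, by 1.6 kcal/mol. And the two remaining levels? Set against B3LYP-D3(BJ)/def2-SVP, M06-2X/def2-TZVP//B3LYP-D3(BJ)/def2-SVP raises the barrier, counted from the minimum at the reactant end of the path, by 5.9 kcal/mol, both in electronic energy in the gas phase. Finally, set against B3LYP-D3(BJ)/def2-SVP, ωB97M-V/def2-TZVP//B3LYP-D3(BJ)/def2-SVP raises the barrier, counted from the minimum at the reactant end of the path, by 7.1 kcal/mol, both in electronic energy in the gas phase.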